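On the left of `C[CH2:8][C:5](=O)[N:6]=[C:7]=N>>[H]/N=[C:7](\[N:6]=[C:5]=O)[CH2:8]C`, an ethyl group sits through its methylene carbon C8 on the carbonyl carbon C5, C5 is also bonded to the nitrogen N6, and N6 is bonded to C7, the central carbon of a carbodiimide unit. A carbon-carbon bond forms, a carbon-carbon bond breaks, a carbon-nitrogen single bond becomes a double bond and a carbon-nitrogen double bond becomes a single bond: this pattern the step shares with the other members of its class, steps that start from one molecule, all from two public data sets, all recomputed at one level. For the class it counts which bonds change and which of them share an atom, nothing else in the molecule; no member has more than 10 non-hydrogen atoms.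

What is the reactant? It is a single open-chain molecule, an acyl carbodiimide. C5 bears the oxygen by a double bond, and C8 and N6 by single bonds. C7 bears two nitrogens, each by a double bond: N6, and a terminal nitrogen that carries one hydrogen.

Which bonds change between the labelled atoms? C8-C5 breaks and C8-C7 forms, which passes the ethyl group from C5 to C7. C5-N6 rises to a double bond, and N6-C7 drops to a single bond.

What shape do the reacting atoms take at the saddle point? There, C5, N6, C7 and C8 form a ring of four atoms.

What is new in the product `[H]/N=[C:7](/[CH2:8]C)[N:6]=[C:5]=O`? It holds an isocyanate group, in which C5 now bears N6 and the oxygen, each by a double bond. C7 now bears the ethyl group, and its terminal nitrogen has become an imine nitrogen.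

Measured from the minimum at the reactant end of the path, the two barriers share one level, B3LYP-D3(BJ)/def2-SVP in the gas phase, which also gave geometries and harmonic frequencies; in this class one molecule passes through the saddle point. A barrier with zero-point energy is the electronic barrier plus the change in the energy that vibrations retain at absolute zero. In electronic energy the barrier is 71.0 kcal/mol, with zero-point energy 69.2 kcal/mol: this step's correction comes to -1.8 kcal/mol. In the 139 steps counted for this class the median correction is -2.6 kcal/mol, four in five from -3.7 kcal/mol to -1.7 kcal/mol; this step's correction lies inside that range. For a further step of the class: its electronic barrier less 2.6 kcal/mol, margin 1.1 kcal/mol: enough in at least four of five counted steps. For this step the median correction gives 68.4 kcal/mol, the computed barrier 69.2 kcal/mol: a gap of 0.8 kcal/mol, inside the margin.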